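`O=[C:7]1[CH:3]=[C:2](c2ccccc2)[C@@H:6]1C(F)(F)F`

Both reactions start from the same skeleton: a four-membered ring that holds a carbonyl carbon, a carbon-carbon double bond with a phenyl group on it, and one saturated carbon carrying a single hydrogen. In the labels, C7 is the carbonyl carbon, C3 and C2 are the doubly bonded pair, with the phenyl group on C2, and C6 is the saturated carbon that joins C2 to C7.

Both reactions also do the same thing to that ring. C7-C6 breaks and the ring opens to a chain with a ketene at one end. C7-C3 rises to a double bond, C2-C6 rises to a double bond, and C3-C2 drops to a single bond. The trifluoromethyl member runs `O=[C:7]1[CH:3]=[C:2](c2ccccc2)[C@@H:6]1C(F)(F)F>>O=[C:7]=[CH:3]/[C:2](c1ccccc1)=[CH:6]\C(F)(F)F`, and the bromo member runs `O=[C:7]1[CH:3]=[C:2](c2ccccc2)[C@H:6]1Br>>O=[C:7]=[CH:3]/[C:2](c1ccccc1)=[CH:6]\Br`.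

What, then, differs? Only the group on C6: trifluoromethyl in one member, bromo in the other. C6 is an atom that loses a bond, and the varied group stands directly on it.

How much does this exchange matter for the height of the barrier? For the energies, what follows is electronic energy at ωB97M-V/def2-TZVP on geometries from B3LYP-D3(BJ)/def2-SVP in the gas phase wherever nothing else is named, with each barrier counted from the reactant at its lowest located minimum. With the exchange on C6, going from the trifluoromethyl member to the bromo member raises the barrier in electronic energy above the reactant at its lowest located minimum at ωB97M-V/def2-TZVP//B3LYP-D3(BJ)/def2-SVP in the gas phase by 6.9 kcal/mol, from 27.1 kcal/mol to 34.0 kcal/mol.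

Where on the path does each transition state stand? For this question and the next, charges are IAO charges and bond orders are Wiberg bond orders in the IAO basis, at B3LYP-D3(BJ)/def2-SVP. In the calculation, the transition state is late in both members.

The varied group stands on C6. The bond to ask about next is C7-C6, the one that breaks. How much of its change in bond order has it made at the transition state, and what charge sits on each of its two carbons? Set side by side, the two members are about the same in the share of its change in bond order that C7-C6 has made, the charge on C7 and the charge on C6, all at the transition state.

Where does each step end? In both products C6 is doubly bonded to C2 and still carries its group. Comparing the open chains with their rings, the reaction energy in electronic energy between the separate, relaxed molecules of the two sides at ωB97M-V/def2-TZVP//B3LYP-D3(BJ)/def2-SVP in the gas phase for the trifluoromethyl member, 1.0 kcal/mol, and that for the bromo member, 1.1 kcal/mol, are about the same.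

The two barriers can be set side by side once more, on the energies of the optimised structures themselves: the barrier in electronic energy above the reactant at its lowest located minimum at B3LYP-D3(BJ)/def2-SVP in the gas phase for the bromo member, 31.8 kcal/mol, is higher than that for the trifluoromethyl member, 25.3 kcal/mol.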